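How can one reaction step carry several different barriers, and what exactly does each number count?

Begin with the ring of atoms in which the bonds change, and read it off the reaction as drawn: `Br[C:7]([CH:6]=[CH2:5])=[CH2:1].c1coc(C[CH:3]=[O:2])n1>>Br[C:7]1=[CH:6][CH2:5][C@H:3](Cc2ncco2)[O:2][CH2:1]1`. Six atoms make up that ring. C1, C7, C6 and C5 come from `[CH2:5]=[CH:6][C:7](=[CH2:1])Br`, with the bromine on C7. C3 and O2 come from `[O:2]=[CH:3]Cc1ncco1`, where C3 is the carbonyl carbon, joined through a methylene link to the five-membered ring. Two bonds form, C5-C3 and C1-O2. In the same step C3-O2, C5-C6 and C7-C1 each drop to a single bond, and C6-C7 rises to a double bond. The bromine stays on C7, now part of the new ring, and O2 is the ring's oxygen. The step drawn here, read from left to right, is a hetero-Diels-Alder reaction of a diene with a heterodienophile. In the calculation, the transition state of this ring has the endo shape.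

All the barriers that follow belong to one saddle point. So what changes between them? From where is the climb counted? And what becomes of the figure when the same structures are taken to another level?

Let us fix the setting. The setting, unless another is named: electronic energy, ωB97M-V/def2-TZVP//B3LYP-D3(BJ)/def2-SVP, the gas phase, with a barrier measured from the separated molecules. This step then has a barrier that comes to 24.7 kcal/mol in electronic energy above the separated molecules at ωB97M-V/def2-TZVP//B3LYP-D3(BJ)/def2-SVP in the gas phase.

Now look at the starting point. The two partners also form a complex, and that minimum at the reactant end of the path is a starting point of its own. The same saddle point then carries a barrier that comes to 28.2 kcal/mol in electronic energy above the complex of the two partners at ωB97M-V/def2-TZVP//B3LYP-D3(BJ)/def2-SVP in the gas phase.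

Take the gap between the two zeros by itself for a moment. Counted from the complex of the two partners the barrier in electronic energy at B3LYP-D3(BJ)/def2-SVP in the gas phase is 5.6 kcal/mol higher than counted from the separated molecules. The depth of the complex is no sharp number here: in a double-zeta basis close partners borrow each other's basis functions, and that lowers both the complex and the transition state by a few kcal/mol against the separated molecules.

Next, hold the structures still and change only the way their energies are obtained. What does each level give? Level after level on the same structures (the saddle point and the minima on both sides, from B3LYP-D3(BJ)/def2-SVP), the barrier in electronic energy above the separated molecules in the gas phase reads 18.1 kcal/mol at B3LYP-D3(BJ)/def2-SVP, 17.0 kcal/mol at B3LYP-D3(BJ)/6-31G(d), 22.4 kcal/mol at B3LYP-D3(BJ)/def2-TZVP, 21.6 kcal/mol at ωB97X-D/def2-SVP and 24.7 kcal/mol at ωB97M-V/def2-TZVP. Take two of these changes one at a time. Set against B3LYP-D3(BJ)/def2-SVP, B3LYP-D3(BJ)/def2-TZVP//B3LYP-D3(BJ)/def2-SVP raises the barrier, counted from the separated molecules, by 4.3 kcal/mol; both barriers are in electronic energy in the gas phase. In the same way, set against B3LYP-D3(BJ)/def2-SVP, ωB97X-D/def2-SVP//B3LYP-D3(BJ)/def2-SVP raises the barrier, counted from the separated molecules, by 3.5 kcal/mol; both barriers are in electronic energy in the gas phase.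

Where does the step lead? It leads to the closed ring `BrC1=CC[C@H](Cc2ncco2)OC1`. The path gives a reaction energy of -24.6 kcal/mol in electronic energy between the minima at the two ends of the path at B3LYP-D3(BJ)/def2-SVP in the gas phase. It also gives a reaction energy of -25.8 kcal/mol in electronic energy between the minima at the two ends of the path at ωB97M-V/def2-TZVP//B3LYP-D3(BJ)/def2-SVP in the gas phase.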